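`CC(=O)[N-:2]/[N+:4](C)=[N:9]/C.CO[C:8]#[C:7]C`

N2 carries an acetyl group and the formal negative charge, N4 carries a methyl group and the formal positive charge, and N9 carries a methyl group. In the alkyne, C8 bears a methoxy group and C7 bears a methyl group. The step as drawn is `CC(=O)[N-:2]/[N+:4](C)=[N:9]/C.CO[C:8]#[C:7]C>>CO[C:8]1=[C:7](C)[N:2](C(C)=O)[N:4](C)[N:9]1C`. The step drawn here, read from left to right, is a 1,3-dipolar cycloaddition of an azimine to an alkyne. The new bonds are N9-C8 and N2-C7. The product holds a five-membered ring.

From these structures, the methoxy group should push electron density onto C7 and leave C8 as the electrophilic end. The forecaster reasoned that only the acetyl group would tame the charge separation of the dipole. Reaching the transition state should then take little distortion. A good polarity match should offset the cost of bending the alkyne. The forecaster concluded that the barrier would be low. The forecaster also expected a strongly downhill reaction. It reasoned that two pi bonds would be traded for two sigma bonds and that the charge-separated dipole would be destroyed.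

Unless something else is named, barriers are counted from the separated molecules and given in electronic energy, in the gas phase, at ωB97M-V/def2-TZVP//B3LYP-D3(BJ)/def2-SVP. The calculation gives a barrier that comes to 14.2 kcal/mol above the separated molecules, in electronic energy at ωB97M-V/def2-TZVP//B3LYP-D3(BJ)/def2-SVP in the gas phase. As for the height of the saddle point, the blind forecast of 11.0 kcal/mol for the barrier in electronic energy above the separated molecules at ωB97M-V/def2-TZVP//B3LYP-D3(BJ)/def2-SVP in the gas phase came out 3.2 kcal/mol too low.

Zero-point vibration comes next, with a barrier that comes to 15.5 kcal/mol above the separated molecules, in electronic energy with zero-point energy at ωB97M-V/def2-TZVP//B3LYP-D3(BJ)/def2-SVP in the gas phase. Enthalpy follows, with a barrier that comes to 14.7 kcal/mol above the separated molecules, in enthalpy at ωB97M-V/def2-TZVP//B3LYP-D3(BJ)/def2-SVP in the gas phase. The step from there to free energy brings a barrier that comes to 30.2 kcal/mol above the separated molecules, in free energy (harmonic, 1 atm) at ωB97M-V/def2-TZVP//B3LYP-D3(BJ)/def2-SVP in the gas phase. The barrier, counted from the separated molecules, rises by 16.0 kcal/mol when free energy (harmonic, 1 atm) takes the place of electronic energy at B3LYP-D3(BJ)/def2-SVP in the gas phase. The treatment of low modes after Grimme gives each vibration an entropy between that of a harmonic oscillator and that of a free rotor, closer to the rotor the softer the vibration, while zero-point energy and enthalpy stay harmonic. This treatment yields a barrier that comes to 29.8 kcal/mol above the separated molecules, in free energy (low modes after Grimme, 1 atm) at ωB97M-V/def2-TZVP//B3LYP-D3(BJ)/def2-SVP in the gas phase. A change of standard state gives a barrier that comes to 28.3 kcal/mol above the separated molecules, in free energy (harmonic, 1 M) at ωB97M-V/def2-TZVP//B3LYP-D3(BJ)/def2-SVP in the gas phase. Both changes at once give a barrier that comes to 27.9 kcal/mol above the separated molecules, in free energy (low modes after Grimme, 1 M) at ωB97M-V/def2-TZVP//B3LYP-D3(BJ)/def2-SVP in the gas phase.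

The starting point of the count can also move to the complex that the two molecules form, and the calculation then places the saddle point at a barrier that comes to 23.8 kcal/mol above the complex of the two partners, in electronic energy at ωB97M-V/def2-TZVP//B3LYP-D3(BJ)/def2-SVP in the gas phase. Counted from the complex of the two partners the barrier in electronic energy at B3LYP-D3(BJ)/def2-SVP in the gas phase is 13.2 kcal/mol higher than counted from the separated molecules. The depth of the complex is no sharp number here: in a double-zeta basis close partners borrow each other's basis functions, and that lowers both the complex and the transition state by a few kcal/mol against the separated molecules. The free-energy count from this complex gives a barrier that comes to 26.4 kcal/mol above the complex of the two partners, in free energy (harmonic, 1 atm) at ωB97M-V/def2-TZVP//B3LYP-D3(BJ)/def2-SVP in the gas phase.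

The step has a reaction energy that comes to -69.1 kcal/mol between the separate, relaxed molecules of the two sides, in electronic energy at ωB97M-V/def2-TZVP//B3LYP-D3(BJ)/def2-SVP in the gas phase. The blind forecast of -48.0 kcal/mol for the reaction energy in electronic energy between the separate, relaxed molecules of the two sides at ωB97M-V/def2-TZVP//B3LYP-D3(BJ)/def2-SVP in the gas phase came out 21.1 kcal/mol too high. The path has a reaction energy that comes to -57.1 kcal/mol between the minima at the two ends of the path, in electronic energy at ωB97M-V/def2-TZVP//B3LYP-D3(BJ)/def2-SVP in the gas phase. The same path has a reaction energy that comes to -53.5 kcal/mol between the minima at the two ends of the path, in electronic energy at B3LYP-D3(BJ)/def2-SVP in the gas phase.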